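Notes on one step: `[C:6](C)([CH:5]=[CH2:11])([O:7][c:10]1c(CC[C@H]2C[C@H](CC(=O)O2)O)c(Cl)[cH:4][c:8]([cH:9]1)Cl)C>>C(C[C@H]1C[C@H](CC(O1)=O)O)C1[C:10](=[O:7])[C@@H:9]([C:8](Cl)=[CH:4]C=1Cl)[CH2:11][CH:5]=[C:6](C)C`.

The forecaster thought the main cost of this step would be the ring, because the ring would stop being a benzene ring in the product. Read left to right, the step is the Claisen rearrangement of an allyl aryl ether.

Reading the drawing: in the reactant O7 joins ring carbon C10 to C6, and C6 bears two methyl groups and a vinyl group made of C5 and C11. C9 is a ring carbon next to C10 and bears a hydrogen. C6-O7 breaks and C11-C9 forms. O7-C10, C5-C6 and C8-C4 each rise to a double bond, while C11-C5, C10-C9 and C9-C8 drop to single bonds.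

The forecaster reasoned that the two methyl groups on C6 would bring the barrier down from that of the parent allyl aryl ether. It argued that the tertiary allylic bond C6-O7 would be weak and that a partial positive charge on C6 would be stabilised by the methyl groups and by allyl delocalisation. The forecaster expected the aryloxy fragment to carry the matching negative charge, and it reasoned that the electron-withdrawing chlorines would make that fragment a better leaving group. The forecaster judged that the chlorine on C8 would add a slight penalty to the attack on C9.

The forecaster pictured the transition state as an allyl cation paired with a phenoxide-like fragment. It reasoned that C6-O7 would be stretched beyond its length in the unsubstituted case. It expected C11-C9 to be long as well, since bond formation should be less advanced than cleavage.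

Now the calculation. OrbMol v2 (a neural network potential) supplied the coordinates and energies. Barriers start from the reactant-side minimum, as gas-phase electronic energy, save where noted.

The step has a barrier that comes to 30.3 kcal/mol; the blind guess of 30.5 kcal/mol for the barrier turned out 0.2 kcal/mol too high. Next comes a reaction energy that comes to 5.9 kcal/mol between the path's two minima. The path began from one starting conformer.

Turning to the breaking bond, the reactant has a C6-O7 separation of 1.47 Å at the path's start and the saddle point has C6-O7 measuring 2.20 Å at the saddle point. For this bond, the guess of 2.40 Å for C6-O7 lay 0.20 Å too long.

GFN2-xTB gave the bond orders, of Wiberg's kind. The saddle point carries C6-O7 with a bond order of 0.22 at the saddle point and C11-C9 with a bond order of 0.31. In the ring the same structure has C10-C9 with a bond order of 1.20, C9-C8 with a bond order of 1.26 and C8-C4 with a bond order of 1.52. Around O7 and the allyl carbons it has O7-C10 with a bond order of 1.43, C5-C6 with a bond order of 1.40 and C11-C5 with a bond order of 1.50.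

The forming bond remains. The product has C11-C9 at 1.57 Å in the path's last minimum, and the saddle point has C11-C9 of length 2.21 Å in the transition state. The guess of 2.48 Å for C11-C9 lay 0.27 Å too long. The potential stands in for ωB97M-V in def2-TZVPD. The energy of the saddle point was lowered by three tenths of a kcal/mol, to match DFT on like steps.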